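`C[C:1]1=[C:2](C=O)[CH2:7][C:6](=O)[O:9][CH2:8]1>>C[C:1]([C:2](C=O)=[CH2:7])=[CH2:8].O=[C:6]=[O:9]` and `C[C:1]1=[C:2](F)[CH2:7][C:6](=O)[O:9][CH2:8]1>>C[C:1]([C:2](F)=[CH2:7])=[CH2:8].O=[C:6]=[O:9]`.

The pair shown is made of two reactions of a single class: from left to right as drawn, a retro-hetero-Diels-Alder loss of carbon dioxide from a 3,6-dihydro-2-pyranone to a diene each time.

In both the formyl member and the fluoro member the left-hand side is one molecule, a six-membered ring of C1, C2, C7, C6, O9 and C8, with a methyl group on C1, a carbonyl oxygen on C6 and a double bond between C1 and C2. The right-hand side of each is two molecules: carbon dioxide, made up of C6, O9 and the carbonyl oxygen, and an open-chain diene with C8, C1, C2 and C7 as its carbon backbone. C7-C6 breaks and C8-O9 breaks. C7-C2 rises to a double bond, C1-C8 rises to a double bond and O9-C6 rises to a double bond, while C2-C1 drops to a single bond. The one group that is changed stands on C2: a formyl group in the formyl member, a fluorine atom in the fluoro member. On the left-hand side that group sits on a ring atom whose bonds to C7 and C1 both change, and next to C7, an atom of a breaking bond. On the right-hand side it stands on C2, an inner carbon of the diene, next to the C7 methylene end.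

At neither level is a structure relaxed again: reactants and products stand as optimised at B3LYP-D3(BJ)/def2-SVP; two reaction energies within 1.0 kcal/mol of each other are too close to call; otherwise the more negative one is named as the lower; both reaction energies are defined alike: the difference between the separate, relaxed molecules of the two sides, with the left-hand side subtracted; neither the kind of energy nor the medium changes: each number is an electronic reaction energy in the gas phase.

For the reaction energy at M06-2X/def2-TZVP the calculation returns 3.6 kcal/mol for the formyl member and 0.7 kcal/mol for the fluoro member: the fluoro member is lower in reaction energy by 2.9 kcal/mol.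

The formyl member has a reaction energy of 3.8 kcal/mol at ωB97M-V/def2-TZVP, the fluoro member one of 0.7 kcal/mol; the two differ by 3.1 kcal/mol, with the fluoro member the lower.

The difference, the fluoro member's reaction energy less the formyl member's, is itself a reaction energy: that of a formal exchange, the fluoro member's reaction run forwards and the formyl member's run backwards.

The shifts from M06-2X/def2-TZVP to ωB97M-V/def2-TZVP are +0.2 kcal/mol (the formyl member) and 0.0 kcal/mol (the fluoro member); the difference between the two changes by 0.2 kcal/mol, from -2.9 kcal/mol to -3.1 kcal/mol.

For 387 pairs from 306 reactions of the class, signs aside, the median is 0.3 kcal/mol for a reaction energy's shift and 0.3 kcal/mol for a difference's change, and 0.6 kcal/mol bounds the change in eight pairs out of ten; 272 pairs can be ranked at M06-2X/def2-TZVP, and at ωB97M-V/def2-TZVP the ranking is unchanged in 255, reversed in none and lost, as too close, in 17; that count includes this pair.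

Given a further pair from this class, no correction is applied: the difference at M06-2X/def2-TZVP is taken over at ωB97M-V/def2-TZVP, and eight times out of ten that misses by 0.6 kcal/mol or less; the lower member stays the lower in 255 of 272 pairs that can be ranked; in this class one reaction energy alone shifts no more than a difference changes: 0.3 kcal/mol against 0.3 kcal/mol in the median; agreement between the two settings is counted; the accuracy of either level is a separate matter.

Held against that rule, this pair's difference changes by 0.2 kcal/mol, within the rule's 0.6 kcal/mol; and the fluoro member keeps the lower reaction energy from M06-2X/def2-TZVP to ωB97M-V/def2-TZVP.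

How often such an estimate holds was counted on some computed cases of the class; for further cases it may hold less often.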